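Note to self: start from who sits where. In `COC(=O)[c:1]1[n:5][n:8][cH:9][n:10][n:2]1` the ring has six atoms, four nitrogens and two carbons; C1 carries the methyl ester group and C9 carries a hydrogen. In `c1cncc([C:7]#[CH:6])c1` C7 carries the pyridine ring and C6, the alkyne end, carries a hydrogen. The whole step as drawn:

`COC(=O)[c:1]1[n:5][n:8][cH:9][n:10][n:2]1.c1cncc([C:7]#[CH:6])c1>>COC(=O)[C@@:1]12[N:5]=[N:8][C@@H:9]([N:10]=[N:2]1)[C:7](c1cccnc1)=[CH:6]2`

The bonds that form are C1-C6 and C9-C7: the ester carbon joins the alkyne end, and the carbon with the pyridine ring joins C9. In the product, C6-C7 is drawn as a double bond, and so are N2-N10 and N5-N8.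

The step drawn here, read from left to right, is a Diels-Alder reaction of an azine with an alkyne.

The saddle point and the minima on both sides were optimised at B3LYP-D3(BJ)/def2-SVP, and every other level here is a single point on those structures. How high is the barrier at each level? How far apart do the numbers lie? What does the dispersion term do?

To begin, here the level is B3LYP-D3(BJ)/def2-SVP in the gas phase, energies are told in electronic energy and a barrier is measured from the separated molecules, save where something else is named. The saddle point stands at a barrier of 10.6 kcal/mol in electronic energy above the separated molecules at B3LYP-D3(BJ)/def2-SVP in the gas phase. The first single point gives a barrier of 19.8 kcal/mol in electronic energy above the separated molecules at B3LYP/def2-SVP//B3LYP-D3(BJ)/def2-SVP in the gas phase. Next comes a barrier of 12.8 kcal/mol in electronic energy above the separated molecules at M06-2X/6-31G(d)//B3LYP-D3(BJ)/def2-SVP in the gas phase. The third single point gives a barrier of 14.6 kcal/mol in electronic energy above the separated molecules at ωB97X-D/def2-SVP//B3LYP-D3(BJ)/def2-SVP in the gas phase. The last one gives a barrier of 17.3 kcal/mol in electronic energy above the separated molecules at ωB97X-D/def2-TZVP//B3LYP-D3(BJ)/def2-SVP in the gas phase.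

Now the other end of the step: what does each level give for the reaction as a whole? The optimised structures start with a -44.1 kcal/mol reaction energy in electronic energy between the separate, relaxed molecules of the two sides at B3LYP-D3(BJ)/def2-SVP in the gas phase. The first single point gives a -35.0 kcal/mol reaction energy in electronic energy between the separate, relaxed molecules of the two sides at B3LYP/def2-SVP//B3LYP-D3(BJ)/def2-SVP in the gas phase. Next comes a -46.4 kcal/mol reaction energy in electronic energy between the separate, relaxed molecules of the two sides at M06-2X/6-31G(d)//B3LYP-D3(BJ)/def2-SVP in the gas phase. The third single point gives a -46.0 kcal/mol reaction energy in electronic energy between the separate, relaxed molecules of the two sides at ωB97X-D/def2-SVP//B3LYP-D3(BJ)/def2-SVP in the gas phase. The last one gives a -41.9 kcal/mol reaction energy in electronic energy between the separate, relaxed molecules of the two sides at ωB97X-D/def2-TZVP//B3LYP-D3(BJ)/def2-SVP in the gas phase.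

Back to the barrier, this time as shifts against the geometry's own level. The dispersion term comes up for its own entry: at B3LYP-D3(BJ)/def2-SVP, in electronic energy, the D3(BJ) dispersion term lowers the barrier, counted from the separated molecules, by 9.2 kcal/mol. Turning to the single points, from B3LYP-D3(BJ)/def2-SVP to M06-2X/6-31G(d)//B3LYP-D3(BJ)/def2-SVP the barrier, counted from the separated molecules, rises by 2.2 kcal/mol; both barriers are in electronic energy in the gas phase. For the next one, from B3LYP-D3(BJ)/def2-SVP to ωB97X-D/def2-SVP//B3LYP-D3(BJ)/def2-SVP the barrier, counted from the separated molecules, rises by 4.0 kcal/mol; both barriers are in electronic energy in the gas phase. And for the last one, from B3LYP-D3(BJ)/def2-SVP to ωB97X-D/def2-TZVP//B3LYP-D3(BJ)/def2-SVP the barrier, counted from the separated molecules, rises by 6.7 kcal/mol; both barriers are in electronic energy in the gas phase.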